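What happens to the bonds in `N#C[C:10]1=[C:1](C#N)[C@H:9]2[CH2:11][CH2:8][C@@H:4]1[CH:5]=[C:6]2C=O>>N#C[c:10]1[c:1](C#N)[cH:9][c:6](C=O)[cH:5][cH:4]1.[CH2:11]=[CH2:8]`?

The bonds that have to break are C9-C11 and C4-C8, and each joins a bridgehead carbon to a methylene carbon. As drawn, from left to right, this step is a retro-Diels-Alder loss of an alkene from a bicyclooctadiene to an arene. In the reactant `N#C[C:1]1=[C:10](C#N)[C@H:4]2[CH:5]=[C:6](C=O)[C@@H:9]1[CH2:11][CH2:8]2`, C9 and C4 are the two bridgeheads, each bearing one hydrogen, and three bridges of two carbons join them. One bridge is the double bond C1-C10, with C1 on C9, C10 on C4 and a cyano group on each of C1 and C10. The second is the double bond C5-C6, with C6 on C9 and C5 on C4; C6 bears a formyl group and C5 a hydrogen. The third is C8-C11, a single bond between two methylene carbons, with C11 on C9 and C8 on C4. No new bond joins atoms that were apart in the reactant. C8-C11 rises to a double bond, and that pair leaves as ethene, `C=C`. In `N#C[c:10]1[cH:4][cH:5][c:6](C=O)[cH:9][c:1]1C#N`, C1-C10, C5-C6, C9-C1, C9-C6, C10-C4 and C4-C5 are the six bonds of one benzene ring.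

As its zero a barrier has the reactant at its lowest located minimum; every structure stays as optimised in the gas phase; a solvent model changes the energy alone; barriers are told in electronic energy, at B3LYP-D3(BJ)/def2-SVP. This step has a barrier of 30.8 kcal/mol in the gas phase and one of 30.4 kcal/mol in a conductor-like polarizable continuum model of toluene; that makes a shift of -0.4 kcal/mol. With 158 steps of this class counted, a median shift of -0.4 kcal/mol is found, and a span of -0.6 kcal/mol to -0.1 kcal/mol for eight of ten; this step belongs to those counted and lies within that span. Where a further step of this class comes in, take 0.4 kcal/mol off its barrier in the gas phase to estimate the one in the conductor-like model of toluene, in most cases within 0.3 kcal/mol, the span's greatest distance from the median; such a margin leaves the continuum model's own error aside; more than half of the median shift is margin here (0.3 kcal/mol of 0.4 kcal/mol): the direction carries to a further step, the size much less so. For the step at hand, 30.8 kcal/mol less 0.4 kcal/mol gives 30.4 kcal/mol, the very value computed in the conductor-like model of toluene, to the tenth; with nothing taken off the gap would be 0.4 kcal/mol.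

How often such an estimate holds was counted on some computed cases of the class; for further cases it may hold less often.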